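The bonds to be made in `N#C[C:9]#[N+:8][O-:5].CC[C:2]#[C:1]C(=O)OC>>CC[c:2]1[o:5][n:8][c:9](C#N)[c:1]1C(=O)OC` are C9-C1 and O5-C2. The step drawn here, read from left to right, is a 1,3-dipolar cycloaddition of a nitrile oxide to an alkyne. The nitrile oxide has a cyano group on C9, a triple bond from C9 to N8, and O5 on N8. As drawn, N8 has a formal positive charge and O5 a formal negative charge. O5 and C9 are the two ends of that three-atom unit. In the alkyne, C1 and C2 are joined by a triple bond; C1 carries the methyl ester group and C2 carries an ethyl group. The end bearing the cyano group bonds to the carbon bearing the ester, and the oxygen end bonds to the carbon bearing the ethyl group. Every atom of both molecules ends up in the product. The new ring has five atoms: C2, O5, N8, C9 and C1. C9-N8 and C1-C2, triple as drawn in the reactants, are ring bonds in the product, and the formal charges on N8 and O5 are gone. Every barrier here is an electronic energy at B3LYP-D3(BJ)/def2-SVP; no structure was relaxed in a solvent model: each such model acts on the gas-phase geometries as they are; a barrier is counted from the separated molecules. For this step a barrier of 9.0 kcal/mol in the gas phase stands beside one of 11.7 kcal/mol in a conductor-like polarizable continuum model of acetonitrile; that makes a shift of +2.7 kcal/mol. Taking the 285 counted steps of the class together, the same change of medium shifts the barrier by +2.0 kcal/mol in the median, and by +1.1 kcal/mol to +2.9 kcal/mol in eight of ten; this step is one of the counted; it lies within that span. As for a further step of this class, the barrier in the conductor-like model of acetonitrile is estimated as the one in the gas phase plus 2.0 kcal/mol, plus or minus 0.9 kcal/mol, the farthest that the span runs from its median; such a margin leaves the continuum model's own error aside. For the step at hand, 9.0 kcal/mol plus 2.0 kcal/mol gives 11.0 kcal/mol; in the conductor-like model of acetonitrile the calculation finds 11.7 kcal/mol; the gap, 0.7 kcal/mol, lies inside the margin; with nothing added the gap would be 2.7 kcal/mol.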